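`C[C:6](C)=[CH2:5].C=[C:9]=[C:7](C)[CH2:8]O`

The bonds to make are C5-H8 and C6-C9 and the bond to break is C8-H8, in the reaction `C[C:6](C)=[CH2:5].C=[C:9]=[C:7](C)[CH2:8]O>>C=[C:9](/[C:7](C)=[CH:8]\O)[C:6](C)(C)[CH3:5]`. What changes in this step is this: a carbon-carbon bond forms, a carbon-hydrogen bond forms, a carbon-hydrogen bond breaks, a carbon-carbon single bond becomes a double bond and two carbon-carbon double bonds become single bonds; the class of this step holds steps that start from two molecules, taken from a public data set and computed anew, that share one pattern of such changes with it. Membership goes by the changing bonds and by which of them share an atom, not by what else the molecules bear; the largest member has 10 non-hydrogen atoms.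

The alkene is isobutene: C5 is its methylene end, and C6, at the other end of the double bond, carries two methyl groups. The other molecule is an allene. Its central carbon C9 is doubly bonded on one side to a methylene end and on the other side to C7. C7 carries a methyl group and C8. C8 is the carbinol carbon: it holds a hydroxyl group and two hydrogens, and H8 is one of those two. C6, C9 and C7 bear no hydrogen in the reactants. Neither molecule has a ring or a formal charge.

H8 changes carbon: C8-H8 breaks and C5-H8 forms. C6-C9 is the new carbon-carbon bond between the two molecules. C6-C5 drops to a single bond, C9-C7 drops to a single bond, and C7-C8 rises to a double bond. H8, C5, C6, C9, C7 and C8 are the reacting atoms, and at the saddle point they form a ring of six atoms.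

New in the product are a tert-butyl group on C9, with C6 as its quaternary carbon and C5 now a methyl carbon, and an enol, with C8 bearing the hydroxyl group and one hydrogen.

Electronic energies in the gas phase, barriers from the separated molecules; both levels on geometries from B3LYP-D3(BJ)/def2-SVP. This step's barrier is 39.4 kcal/mol at M06-2X/def2-TZVP and 39.8 kcal/mol at ωB97M-V/def2-TZVP: it moves by +0.4 kcal/mol. Over 41 steps of the class, computed alike, that change has a median of +1.1 kcal/mol; its middle eight tenths run from +0.5 kcal/mol to +1.5 kcal/mol: this step lies under the lower end of that span. Take the barrier at M06-2X/def2-TZVP of a next step computed alike and add the median of its class; the barrier at ωB97M-V/def2-TZVP should lie within 0.6 kcal/mol of that: the sum lay that near in eight of ten or more of the steps counted. With nothing added this step's barrier at M06-2X/def2-TZVP lies 0.4 kcal/mol from the one at ωB97M-V/def2-TZVP; the class's median brings it to 40.5 kcal/mol, which is 0.7 kcal/mol off: outside the allowance; for this one step adding the median widens the miss. This step is itself among the 41 steps counted.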